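`C[C:4](C)=[N+:7]=[N-:5].CCOC(=O)C[C:6]#[CH:2]`

Two methyl groups sit on C4 of the diazo compound, and C4 is bound to N7, which in turn is bound to the terminal N5. In the alkyne the terminal carbon C2 bears a hydrogen, while C6 bears a methylene group that leads on to an ethyl ester. The step as drawn is `C[C:4](C)=[N+:7]=[N-:5].CCOC(=O)C[C:6]#[CH:2]>>CCOC(=O)C[C:6]1=[CH:2][C:4](C)(C)[N:7]=[N:5]1`. As drawn, from left to right, this step is a 1,3-dipolar cycloaddition of a diazo compound to an alkyne. C4-C2 forms and N5-C6 forms, C4-N7 drops to a single bond, C2-C6 drops to a double bond, and the product holds a ring of five atoms.

The forecaster reasoned that an ester group held off from C6 by a methylene would activate the alkyne only weakly. The forecaster thought that the two methyl groups on C4 would add to the cost of the climb. A barrier above that of an activated alkyne was therefore to be expected. The forecaster argued that trading two pi bonds for two sigma bonds in a ring should give a negative reaction energy.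

How high is the barrier, then, and from where is it counted? Here the level is ωB97M-V/def2-TZVP//B3LYP-D3(BJ)/def2-SVP in the gas phase, energies are told in electronic energy and a barrier is measured from the separated molecules, save where something else is named. The calculation assigns this step a barrier of 11.3 kcal/mol above the separated molecules, in electronic energy at ωB97M-V/def2-TZVP//B3LYP-D3(BJ)/def2-SVP in the gas phase. On the height of that climb, the blind forecast of 20.0 kcal/mol for the barrier in electronic energy above the separated molecules at ωB97M-V/def2-TZVP//B3LYP-D3(BJ)/def2-SVP in the gas phase came out 8.7 kcal/mol too high.

The two partners also form a complex, and that complex offers a second zero. Counted from there, the step has a barrier of 16.8 kcal/mol above the complex of the two partners, in electronic energy at ωB97M-V/def2-TZVP//B3LYP-D3(BJ)/def2-SVP in the gas phase. Both zeros can be compared at the level of the geometries too, and there counted from the complex of the two partners the barrier in electronic energy at B3LYP-D3(BJ)/def2-SVP in the gas phase is 7.7 kcal/mol higher than counted from the separated molecules. The depth of the complex is no sharp number here: in a double-zeta basis close partners borrow each other's basis functions, and that lowers both the complex and the transition state by a few kcal/mol against the separated molecules.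

From here on the structures stay fixed, and the level alone changes. Level after level on the same structures (the saddle point and the minima on both sides, from B3LYP-D3(BJ)/def2-SVP), the barrier in electronic energy above the separated molecules in the gas phase reads 8.9 kcal/mol at B3LYP-D3(BJ)/def2-SVP, 13.0 kcal/mol at M06-2X/def2-TZVP, 11.8 kcal/mol at ωB97X-D/6-311+G(d,p) and 11.3 kcal/mol at ωB97M-V/def2-TZVP. Set against the geometry's own level, from B3LYP-D3(BJ)/def2-SVP to M06-2X/def2-TZVP//B3LYP-D3(BJ)/def2-SVP the barrier, counted from the separated molecules, rises by 4.1 kcal/mol; both barriers are in electronic energy in the gas phase. In the same comparison, from B3LYP-D3(BJ)/def2-SVP to ωB97X-D/6-311+G(d,p)//B3LYP-D3(BJ)/def2-SVP the barrier, counted from the separated molecules, rises by 2.9 kcal/mol; both barriers are in electronic energy in the gas phase.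

The path then ends in the product. The geometry's own level assigns a reaction energy of -49.8 kcal/mol between the minima at the two ends of the path, in electronic energy at B3LYP-D3(BJ)/def2-SVP in the gas phase. The calculation also yields a reaction energy of -55.9 kcal/mol between the minima at the two ends of the path, in electronic energy at ωB97M-V/def2-TZVP//B3LYP-D3(BJ)/def2-SVP in the gas phase. The last figure is a reaction energy of -62.0 kcal/mol between the separate, relaxed molecules of the two sides, in electronic energy at ωB97M-V/def2-TZVP//B3LYP-D3(BJ)/def2-SVP in the gas phase. The blind forecast of -42.0 kcal/mol for the reaction energy in electronic energy between the separate, relaxed molecules of the two sides at ωB97M-V/def2-TZVP//B3LYP-D3(BJ)/def2-SVP in the gas phase came out 20.0 kcal/mol too high.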